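Let us start with what we can read off the board. The azide `CC[N:2]=[N+:8]=[N-:5]` carries an ethyl group on N2, and its other end, N5, is a bare terminal nitrogen, with N8 between the two. The alkyne `Clc1cccc([C:6]#[CH:4])c1` carries a meta-chlorophenyl group on C6, while C4 bears only its hydrogen. Each end of the azide can meet each end of the alkyne, so two orientations are open to us, and each closes a five-membered ring through two new bonds.

Here is one orientation, drawn with its labels: `CC[N:2]=[N+:8]=[N-:5].Clc1cccc([C:6]#[CH:4])c1>>CC[n:2]1[n:8][n:5][c:6](-c2cccc(Cl)c2)[cH:4]1`. In it N2-C4 forms and N5-C6 forms, giving `CCn1cc(-c2cccc(Cl)c2)nn1`. The aryl-bearing carbon sits on the terminal nitrogen here, and we call this the terminal nitrogen path for short. Here is the other: `CC[N:2]=[N+:8]=[N-:5].Clc1cccc([C:6]#[CH:4])c1>>CC[n:2]1[n:8][n:5][cH:4][c:6]1-c1cccc(Cl)c1`. Now N2-C6 forms and N5-C4 forms, giving `CCn1nncc1-c1cccc(Cl)c1`. The aryl-bearing carbon is bonded to the ethyl-bearing nitrogen, and we call this the substituted nitrogen path.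

From the structures alone, what would one expect? The forecaster mistook N5 for the more nucleophilic end, which in an azide is the substituted nitrogen, N2. It reasoned that C4 would carry the larger acceptor orbital and be the open end of the alkyne. On that mistaken view of the azide, one would expect the pairing of N5 with C4 to favour the substituted nitrogen path. On that same path the ethyl group and the aryl group would approach one another. The terminal nitrogen path should keep them apart and should let the aryl ring delocalize what develops at C6. The forecaster thought that an ethyl group would be too small to matter greatly. The forecaster judged that these influences would roughly cancel. The forecaster expected that the two barriers would come out the same, with the terminal nitrogen path very slightly the lower of the two.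

We fix our terms now: unless the sentence names something else, read every energy as electronic energy at ωB97M-V/def2-TZVP on geometries from B3LYP-D3(BJ)/def2-SVP in the gas phase and every barrier as measured from the separated molecules. The blind forecast that the two barriers would come out about the same does not hold: the barrier in electronic energy above the separated molecules at ωB97M-V/def2-TZVP//B3LYP-D3(BJ)/def2-SVP in the gas phase on the substituted carbon at terminal nitrogen path, 19.7 kcal/mol, is higher than that on the substituted carbon at substituted nitrogen path, 18.0 kcal/mol. On the size of the gap, the blind forecast of 0.6 kcal/mol for the gap between the two barriers in electronic energy above the separated molecules at ωB97M-V/def2-TZVP//B3LYP-D3(BJ)/def2-SVP in the gas phase came out 1.1 kcal/mol too small.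

Now we walk up to each saddle point and look at the new bonds. The charges are IAO charges and the bond orders are of Wiberg's kind, in the IAO basis, at B3LYP-D3(BJ)/def2-SVP. In each case the reacting atoms form a ring of five atoms at the transition state. We take the terminal nitrogen path to begin with. N2-C4 at the transition state of the substituted carbon at terminal nitrogen path, 2.13 Å, is shorter than N5-C6, 2.29 Å. How far along does that leave each bond? N2-C4 and N5-C6 are about equally far along at the transition state of the substituted carbon at terminal nitrogen path. The substituted nitrogen path gets the same two questions. N2-C6 at the transition state of the substituted carbon at substituted nitrogen path, 2.22 Å, is longer than N5-C4, 2.13 Å. As for progress, at the transition state of the substituted carbon at substituted nitrogen path, N5-C4 and N2-C6 are about equally far along. And where does each saddle point sit between the separated molecules and the triazole? The transition state is early in both paths.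

Now we set the two paths side by side. The barrier in electronic energy above the separated molecules at ωB97M-V/def2-TZVP//B3LYP-D3(BJ)/def2-SVP in the gas phase of the substituted carbon at substituted nitrogen path lies 1.7 kcal/mol below that of the substituted carbon at terminal nitrogen path. At this fork, the substituted carbon at substituted nitrogen path is favoured over the substituted carbon at terminal nitrogen path, of the paths computed.

What distinguishes the two transition states? We begin on the azide. The two paths are about the same in the charge on N2 and the charge on N5, all at the transition state. Our attention moves to the two alkyne carbons, which we read atom by atom. The terminal nitrogen path has -0.19 e on C4 at the transition state of the substituted carbon at terminal nitrogen path and -0.06 e on C6. The substituted nitrogen path has -0.02 e on C6 at the transition state of the substituted carbon at substituted nitrogen path and -0.21 e on C4.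

Further along stand the two products, each a five-membered ring bearing the ethyl and aryl groups. The reaction energy in electronic energy between the separate, relaxed molecules of the two sides at ωB97M-V/def2-TZVP//B3LYP-D3(BJ)/def2-SVP in the gas phase on the substituted carbon at substituted nitrogen path, -74.6 kcal/mol, is higher than that on the substituted carbon at terminal nitrogen path, -76.6 kcal/mol. One more pair of barriers belongs on the board. The barrier in electronic energy above the separated molecules at B3LYP-D3(BJ)/def2-SVP in the gas phase on the substituted carbon at terminal nitrogen path, 14.4 kcal/mol, is higher than that on the substituted carbon at substituted nitrogen path, 12.5 kcal/mol.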